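`CC(=O)c1ccc([C:6]2=[C:1](C#N)[C@@H:3]3O[C@H:7]2[CH:4]=[CH:5]3)cc1`

A cyano group on C1 and a phenyl ring on C6, the ring carrying an acetyl group para to C6, stand next to the bonds that break in the step `CC(=O)c1ccc([C:6]2=[C:1](C#N)[C@@H:3]3O[C@H:7]2[CH:4]=[CH:5]3)cc1>>CC(=O)c1ccc(-[c:6]2[c:1](C#N)[cH:3]o[cH:7]2)cc1.[CH:5]#[CH:4]`.

As drawn, from left to right, this step is a retro-Diels-Alder loss of an alkyne from a 7-oxanorbornadiene to a furan.

In the reactant, the bridgehead carbons C3 and C7 each bear one hydrogen and are joined by three bridges: a single oxygen atom, the C1-C6 double bond and the C4-C5 double bond. The two bridgeheads differ in their neighbours: C3 is bonded to the cyano-bearing C1, and C7 to the aryl-bearing C6. On the other carbon bridge, C5 is bonded to C3 and C4 to C7, and each of these two carbons bears one hydrogen and no further group.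

Two bonds are gone on the product side, C3-C5 and C7-C4, and each of them joins a bridgehead to the unsubstituted bridge. No pair of atoms that is unbonded in the reactant is bonded in the products. Among the bonds that remain, C3-C1 rises to a double bond, C6-C7 rises to a double bond, and C1-C6 drops to a single bond.

One product is the furan, whose ring is five-membered. Its ring atoms are the oxygen, C3, C1, C6 and C7, and the oxygen is bonded to C3 and C7. The other product is the alkyne, made up of C4 and C5 with their hydrogens, and the double bond drawn between these carbons in the reactant is drawn there as a triple bond.

Both levels are run on one set of geometries, from B3LYP-D3(BJ)/def2-SVP; a reaction energy is the difference between the separate, relaxed molecules of the two sides; electronic energies in the gas phase are used throughout. This step's reaction energy is 15.5 kcal/mol at M06-2X/def2-TZVP and 19.2 kcal/mol at ωB97M-V/def2-TZVP; that is a shift of +3.7 kcal/mol. Over 242 counted steps of this class, the shift has a median of +4.5 kcal/mol, eight of ten from +3.7 kcal/mol to +5.5 kcal/mol; this step is among those counted and lies at the lower end of that span. For a further step of this class, add 4.5 kcal/mol to the value at M06-2X/def2-TZVP, and the result estimates its reaction energy at ωB97M-V/def2-TZVP; the margin is 1.0 kcal/mol (how far the span above reaches from its median); that margin is on the change of level alone. Applied to this step, the rule turns 15.5 kcal/mol into 20.0 kcal/mol (plus 4.5 kcal/mol), against 19.2 kcal/mol at ωB97M-V/def2-TZVP; the difference, 0.8 kcal/mol, is inside the margin.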